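`Fc1c(F)c(F)c(C[C:3]#[CH:6])c(F)c1F.Cl[B:8](Cl)[Cl:2]>>Fc1c(F)c(F)c(C/[C:3](=[CH:6]/[B:8](Cl)Cl)[Cl:2])c(F)c1F`

`O=[N+]([O-])c1ccc(C[C:3]#[CH:6])cc1.Cl[B:8](Cl)[Cl:2]>>O=[N+]([O-])c1ccc(C/[C:3](=[CH:6]/[B:8](Cl)Cl)[Cl:2])cc1`

The pair shown is made of two reactions of a single class: each time, from left to right as drawn, a haloboration of an alkyne, boron and the halogen adding to one side over four centres.

The single change between the two structures is the aryl group. In the pentafluorophenyl member it is a benzene ring with fluorine on five ring carbons and the chain on the sixth; in the 4-nitrophenyl member it is a benzene ring with the chain on one ring carbon, a nitro group on the ring carbon para to it, and hydrogen on the four others. On the left-hand side of each reaction stand two separate molecules: a terminal alkyne, in which a triple bond joins C3 and C6, with hydrogen on C6 and the methylene carbon of the chain on C3, and boron trichloride, in which B8 carries three chlorine atoms, Cl2 among them. On the right-hand side of each stands one molecule, an alkene with a dichloroboryl group on C6 and chlorine on C3. For both reactions the right-hand side has the new bonds C6-B8 and C3-Cl2, and B8-Cl2 is gone; C6-C3 is drawn there as a double bond. On each side the changed group stands further off from these atoms: a methylene carbon links the ring to C3.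

Right-hand side less left-hand side, taken between the separate, relaxed molecules of the two sides: that is either member's reaction energy; neither the kind of energy nor the medium changes: each number is an electronic reaction energy in the gas phase; a difference of 1.0 kcal/mol or less is too close to call; above that, the lower reaction energy is the more negative or less positive one; at neither level is a structure relaxed again: reactants and products stand as optimised at B3LYP-D3(BJ)/def2-SVP.

At B3LYP-D3(BJ)/def2-SVP, -24.9 kcal/mol is computed as the reaction energy of the pentafluorophenyl member, -23.7 kcal/mol as that of the 4-nitrophenyl member: the pentafluorophenyl member is lower in reaction energy by 1.2 kcal/mol.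

At B3LYP-D3(BJ)/def2-TZVP the reaction energy of the pentafluorophenyl member is -21.5 kcal/mol and that of the 4-nitrophenyl member -20.8 kcal/mol; neither is named as the lower, since 0.7 kcal/mol is too close to call.

The difference, the 4-nitrophenyl member's reaction energy less the pentafluorophenyl member's, is what a formal exchange would cost or give: the 4-nitrophenyl member's reaction forwards together with the pentafluorophenyl member's backwards.

The step from B3LYP-D3(BJ)/def2-SVP to B3LYP-D3(BJ)/def2-TZVP changes the reaction energy of the pentafluorophenyl member by +3.4 kcal/mol and that of the 4-nitrophenyl member by +2.9 kcal/mol; the difference was +1.2 kcal/mol and becomes +0.7 kcal/mol: a change of 0.5 kcal/mol.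

For this class the count runs over 52 pairs, which draw on 61 reactions: a pair's difference changes by a median of 0.3 kcal/mol, against 3.7 kcal/mol for a reaction energy alone, both as sizes; in eight pairs out of ten the change is 0.7 kcal/mol or less; ranking is possible at B3LYP-D3(BJ)/def2-SVP for 28 pairs: at B3LYP-D3(BJ)/def2-TZVP the ranking comes out the same in 24, opposite in none, too close to call in 4; this pair was itself counted for the class.

Looking ahead to the next pair of this class, take the difference at B3LYP-D3(BJ)/def2-TZVP to be its value at B3LYP-D3(BJ)/def2-SVP: within 0.7 kcal/mol of that value eight times out of ten; the lower member stays the lower in 24 of 28 pairs that can be ranked; one reaction energy alone shifts by 3.7 kcal/mol in the median, at least double the 0.3 kcal/mol of a difference; agreement between the two settings is counted; the accuracy of either level is a separate matter.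

For this pair the rule is off by 0.5 kcal/mol, a miss within the 0.7 kcal/mol that covers eight pairs in ten; the pentafluorophenyl member lies lower at B3LYP-D3(BJ)/def2-SVP, while at B3LYP-D3(BJ)/def2-TZVP no lower member can be named.

How often such an estimate holds was counted on some computed cases of the class; for further cases it may hold less often.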